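`C[S@@:3]([CH2:5][CH3:8])=[N:4]S(=O)(=O)c1ccco1`

Sulfur S3 carries a methyl group and an ethyl group and is joined by a double bond to nitrogen N4. N4 bears a sulfonyl group, and that group sits on a furan ring, at the carbon next to the ring oxygen. In the ethyl group, C5 is the methylene carbon attached to S3, and C8 is the end methyl carbon, with one of its three hydrogens named H8. The reaction as drawn is `C[S@@:3]([CH2:5][CH3:8])=[N:4]S(=O)(=O)c1ccco1>>[CH2:8]=[CH2:5].C[S:3][NH:4]S(=O)(=O)c1ccco1`. As drawn, from left to right, this step is a syn elimination of a sulfilimine over five centres, the nitrogen taking the beta hydrogen, giving an alkene and a sulfenamide. The hydrogen taken is H8 on C8, and the atom receiving it is N4. H8-C8 breaks and H8-N4 forms. C5-S3 breaks, which parts the two ethyl carbons from sulfur. C8-C5 rises to a double bond. The products are ethene, built from C5 and C8, and a sulfenamide in which S3 now has a single bond to N4, and N4 now bears the former H8. Measured from the reactant at its lowest located minimum, the two barriers share one level, B3LYP-D3(BJ)/def2-SVP in the gas phase, which also gave geometries and harmonic frequencies; in this class one molecule passes through the saddle point. No vibration is ever at rest; what all of them keep at absolute zero is the zero-point energy, and its change enters the barrier. With zero-point energy the barrier of this step reads 19.4 kcal/mol, in electronic energy 23.0 kcal/mol: they differ by the correction, -3.6 kcal/mol. Four in five corrections among 95 counted steps of this class fall between -3.9 kcal/mol and -3.5 kcal/mol; the median is -3.7 kcal/mol; the step told here lies inside that range. Taking 3.7 kcal/mol off the electronic barrier of each of these steps gave the one with zero-point energy to within 0.2 kcal/mol in at least four cases in five: the margin to keep. Here: 23.0 kcal/mol less 3.7 kcal/mol leaves 19.3 kcal/mol, against 19.4 kcal/mol computed: 0.1 kcal/mol apart, inside the margin. With the geometries unchanged, a better level, ωB97M-V/def2-TZVP, gives this step an electronic barrier of 34.5 kcal/mol.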